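The left side of `C[C:4](F)=[C:1]=O.C1C[CH:5]=[CH:8]1>>C[C@@:4]1(F)[C:1](=O)[C@@H:8]2CC[C@H:5]12` shows a methyl group and a fluorine atom on C4 of the ketene, while C1 carries the oxygen and no further substituent; in the cyclobutene, C5 and C8 each carry one hydrogen and one ring methylene group. As drawn, from left to right, this step is a [2+2] cycloaddition of a ketene with an alkene to a cyclobutanone.

In the ketene, C4 is doubly bonded to C1, and C1 is in turn doubly bonded to the oxygen, so C1 stands between two double bonds and C4 bears no hydrogen. The cyclobutene is a four-membered ring made up of two methylene groups and the alkene carbons C5 and C8, which are joined by the ring's double bond. Two bonds form between the molecules. C4-C5 joins the carbon bearing methyl and fluorine to one alkene carbon, and C1-C8 joins the carbon bearing oxygen to the other. C4-C1 drops to a single bond, and C8-C5 drops to a single bond. The carbon-oxygen double bond is drawn on both sides of the arrow. The product contains a new four-membered ring of C4, C1, C8 and C5, fused to the original ring through C8-C5. In it, C4 bears methyl, fluorine, C1 and C5; C1 is a carbonyl carbon bonded to C4 and C8; C5 and C8 each keep their hydrogen and ring methylene group. C4, C5 and C8 are drawn as stereocentres, each with a defined configuration.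

In this class two molecules meet at the saddle point; level, geometries and harmonic frequencies: B3LYP-D3(BJ)/def2-SVP, gas phase; both barriers count from the separated molecules. Vibrations keep half a quantum each even at absolute zero: the zero-point energy; its change on the way to the saddle point goes into the barrier. 8.0 kcal/mol in electronic energy, 9.1 kcal/mol with zero-point energy: a correction of +1.1 kcal/mol. 86 reactions counted for the class: a median correction of +1.4 kcal/mol, four in five between +0.9 kcal/mol and +1.9 kcal/mol. Among these reactions a correction of +1.4 kcal/mol brought the electronic barrier to the one with zero-point energy, within a margin of 0.5 kcal/mol, in at least four cases in five. 8.0 kcal/mol plus 1.4 kcal/mol makes 9.4 kcal/mol; computed: 9.1 kcal/mol; the gap, 0.3 kcal/mol, lies inside the margin.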